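Looking at `COC(=O)C[N+:1](=[CH2:5])[O-:9].CCOC[C:4]#[CH:3]>>CCOC[C:4]1=[CH:3][CH2:5][N:1](CC(=O)OC)[O:9]1`, how high is the barrier, and what does the transition state look like?

The forecaster's first thought was that the unsubstituted C5 should meet no resistance at the terminal carbon C3. It reasoned that O9 would be the less reactive end of the dipole in this pairing, and that the substituent on C4 should slow that end further. The forecaster expected O9-C4 to stay the longer of the two forming bonds.

Before we follow that reasoning any further, let us read the drawing patiently. As drawn, from left to right, this step is a 1,3-dipolar cycloaddition of a nitrone to an alkyne. In the drawing, partner A is `[CH2:5]=[N+:1]([O-:9])CC(=O)OC`, which bears N1, C5 and O9, and partner B is `[CH:3]#[C:4]COCC`, which bears C3 and C4. N1 carries a methylene linked to the ester group, and C5 is a bare methylene end. C3 bears a hydrogen, and C4 carries the ethoxymethyl group. Two bonds form, C5-C3 and O9-C4, and they close a five-membered ring of N1, C5, C3, C4 and O9. In that ring O9 sits between N1 and C4, C3 and C4 are joined by a double bond, and C5-N1 has dropped from a double to a single bond.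

Now back to the forecast. The forecaster judged the ester group to be a mild inductive withdrawer, set apart from the reacting atoms by its methylene. It reasoned that this group would lower the dipole slightly, and that the barrier should stay close to that of a simple nitrone. The forecaster assumed that the ether on the alkyne would be insulated in the same way. It argued that alkynes should be somewhat less reactive than alkenes toward nitrones because their linear geometry would have to bend. The forecaster reasoned its way to a barrier from these considerations. It pictured both forming bonds as still long at the saddle point, with the two fragments only modestly distorted. It concluded that the transition state should be early, and that this should go with a strongly exothermic ring closure.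

With the forecast told, we can open the calculation. Throughout, energies are given in electronic energy at M06-2X/def2-TZVP//B3LYP-D3(BJ)/def2-SVP in the gas phase and a barrier is counted from the separated molecules, unless something else is named. By bond order is meant the Wiberg bond order in the IAO basis, by charge the IAO charge, at B3LYP-D3(BJ)/def2-SVP. Along the path the bonds change in one stage, and the saddle point between the two ends has a single imaginary frequency of 401i cm-1.

Start with the geometry of that saddle point, where the two new contacts can be read directly. The carbon-carbon contact comes first, with C5-C3 measuring 2.18 Å at the transition state. The forecast of 2.20 Å for C5-C3 was 0.02 Å too long, which counts as a hit. Turn then to the contact at oxygen, which shows O9-C4 measuring 2.21 Å. The forecast of 2.32 Å for O9-C4 was 0.11 Å too long, which counts as a hit. For scale, the finished ring has C5-C3 measuring 1.51 Å at the product end of the path and O9-C4 measuring 1.37 Å.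

Next, ask how far the bonding has come. The same structure has C5-C3 with a bond order of 0.35 at the transition state and O9-C4 with a bond order of 0.26. Among the bonds already present in the reactants, it shows C5-N1 with a bond order of 1.39, C3-C4 with a bond order of 2.51 and N1-O9 with a bond order of 1.24. C5-C3 has covered 34% of the way to its product bond order, and O9-C4 has covered 25% of the way to its product bond order. The two forming bonds have made 29% of their change in bond order on average. The blind forecast that the transition state would be early holds: this is an early transition state.

What about the electrons passing between the two molecules? For the separate molecules, the gap from the HOMO of partner A to the LUMO of partner B at B3LYP-D3(BJ)/def2-SVP, 6.9 eV, is larger than the gap from the HOMO of partner B to the LUMO of partner A at B3LYP-D3(BJ)/def2-SVP, 6.4 eV. At the saddle point the two fragments carry a net charge of 0.02 e on partner A at the transition state and a net charge of -0.02 e on partner B at the transition state.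

That leaves the energies, which were your first question. Across the whole step, the calculation gives a -52.6 kcal/mol reaction energy at M06-2X/def2-TZVP//B3LYP-D3(BJ)/def2-SVP in the gas phase, in electronic energy, between the separate, relaxed molecules of the two sides. The climb to the saddle point comes out as a barrier of 10.9 kcal/mol at M06-2X/def2-TZVP//B3LYP-D3(BJ)/def2-SVP in the gas phase, in electronic energy, above the separated molecules. The blind forecast of 15.5 kcal/mol for the barrier in electronic energy above the separated molecules at M06-2X/def2-TZVP//B3LYP-D3(BJ)/def2-SVP in the gas phase was 4.6 kcal/mol too high.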